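I start with the two molecules as drawn. In `[H]/[N:5]=[N:7]/C` the double bond joins N5 and N7. N5 carries a hydrogen, N7 carries a methyl group. In `C[C:6](C)([NH2:1])[NH2:8]` the carbon C6 holds two methyl groups and two amino groups, N1 and N8. H8 sits on N8.

Now the products, `C[C:6](C)=[NH:8]` and `C[N:7]([NH2:5])[NH2:1]`. I go through the bonds one at a time. N5-H8 forms. H8-N8 breaks. N7-N1 forms. N1-C6 breaks. C6-N8 rises to a double bond. N7-N5 drops to a single bond. So the amino group N1 and the hydrogen H8 both pass from one molecule to the other, one to each nitrogen of the double bond, and an imine stays.

I count the reacting atoms at the saddle point: N5, H8, N8, C6, N1, N7. They form a ring of six atoms.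

The saddle point and the minima on both sides were optimised at B3LYP-D3(BJ)/def2-SVP. Every other level is a single point on those geometries. How high is the barrier at the geometry's own level? What does each of the other levels make of it? By how much does each differ from the geometry's own level?

I fix the convention before any number: energies are given in electronic energy at B3LYP-D3(BJ)/def2-SVP in the gas phase, unless something else is named, and a barrier is counted from the separated molecules.

For the barriers, on the geometries optimised at B3LYP-D3(BJ)/def2-SVP, the saddle point's and those of the minima on both sides, the barrier in electronic energy above the separated molecules in the gas phase comes to 49.4 kcal/mol at B3LYP-D3(BJ)/def2-SVP, 55.7 kcal/mol at B3LYP/def2-SVP, 62.4 kcal/mol at M06-2X/def2-TZVP and 63.0 kcal/mol at ωB97M-V/def2-TZVP.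

Next I ask what the reaction itself costs. At the geometry's own level I find a reaction energy of 16.3 kcal/mol in electronic energy between the separate, relaxed molecules of the two sides at B3LYP-D3(BJ)/def2-SVP in the gas phase. The same functional with its dispersion term left out yields a reaction energy of 15.3 kcal/mol in electronic energy between the separate, relaxed molecules of the two sides at B3LYP/def2-SVP//B3LYP-D3(BJ)/def2-SVP in the gas phase. Then comes a reaction energy of 18.3 kcal/mol in electronic energy between the separate, relaxed molecules of the two sides at M06-2X/def2-TZVP//B3LYP-D3(BJ)/def2-SVP in the gas phase. The fourth level returns a reaction energy of 18.9 kcal/mol in electronic energy between the separate, relaxed molecules of the two sides at ωB97M-V/def2-TZVP//B3LYP-D3(BJ)/def2-SVP in the gas phase.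

Now the shifts in the barrier. On the dispersion term, at B3LYP-D3(BJ)/def2-SVP, in electronic energy, the D3(BJ) dispersion term lowers the barrier, counted from the separated molecules, by 6.3 kcal/mol. Next level: in electronic energy in the gas phase, the change from B3LYP-D3(BJ)/def2-SVP to M06-2X/def2-TZVP//B3LYP-D3(BJ)/def2-SVP raises the barrier, counted from the separated molecules, by 13.0 kcal/mol. And then, in electronic energy in the gas phase, the change from B3LYP-D3(BJ)/def2-SVP to ωB97M-V/def2-TZVP//B3LYP-D3(BJ)/def2-SVP raises the barrier, counted from the separated molecules, by 13.6 kcal/mol.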